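Looking at `CC1=C(/C=C/c2cc([S@@:6]([CH2:3][CH:2]=[CH2:1])=[O:8])nc(N)n2)C(C)(C)CCC1>>CC1CCCC(C)(C=1/C=C/c1cc([S:6][O:8][CH2:1][CH:2]=[CH2:3])nc(n1)N)C`, the forecaster pictured the sulfoxide oxygen O8 attacking C1 while C3-S6 broke.

In kind, the step is a [2,3]-sigmatropic shift of an allyl sulfoxide.

What can be read off the drawing alone? In the reactant S6 carries O8, the allyl chain through C3 and a pyrimidine ring with an amino group. In the product S6 is bonded to O8 and to that ring, and O8 is bonded to C1. C1-O8 forms and C3-S6 breaks, S6-O8 becomes a single bond, C2-C3 turns into a double bond and C1-C2 drops to a single bond. Two things have to be known: how high the barrier is, and how long the two changing bonds are at the transition state.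

What should the barrier be? The forecaster reasoned that a strong sulfur-oxygen bond was traded for a weaker single bond and that the transition state should carry some of that cost. It expected the weak allylic carbon-sulfur bond and the cyclic delocalisation to keep the barrier in check. The forecaster judged that the ring on sulfur would stabilise the developing sulfenate sulfur and lower the barrier slightly. The distant side chain with the trimethylcyclohexenyl group should play almost no role. And the distances? The forecaster expected C3-S6 to be stretched, with sulfur's large radius keeping the distance long. It reasoned that the cyclic array would hold both partners at a like level of partial bonding, with C1-O8 remote from its final length.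

Now the calculation.

The neural network potential OrbMol v2 provided the energies and geometries.

Gas-phase electronic energy is meant, counted from the starting minimum, unless said otherwise.

How high is the saddle point? The computation yields a 24.5 kcal/mol barrier, and the blind guess of 19.0 kcal/mol for the barrier ended up 5.5 kcal/mol too low. A single starting conformer lies behind the barrier.

What of the bonds at that saddle point? Wiberg bond orders were taken from GFN2-xTB. The optimised transition state holds S6-O8 with a bond order of 1.60 in the transition state, C2-C3 with a bond order of 1.48 and C1-C2 with a bond order of 1.46. That structure also carries C1-O8 with a bond order of 0.33 and C3-S6 with a bond order of 0.37.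

How long is the bond that breaks? The reactant has a C3-S6 length of 1.83 Å at the path's reactant end, and the saddle point has C3-S6 of length 2.40 Å at the saddle. The forecast of 2.35 Å for C3-S6 came out 0.05 Å too short.

Then the bond that forms: the product has C1-O8 at 1.44 Å at the end of the path, and the saddle point has C1-O8 at 2.02 Å at the transition state. The guess of 2.10 Å for C1-O8 came out 0.08 Å too long. The potential aims to copy ωB97M-V/def2-TZVPD. The energy of the saddle point was lowered by three tenths of a kcal/mol, to match DFT on similar steps.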